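`O=C[C:2]([CH:4]=[CH2:3])=[CH2:9].FC(F)[CH:7]=[O:1]`

One group is changed: the substituent on C2 of the diene is a formyl group in one reaction and a methyl group in the other. Drawn with its labels, the formyl member is `O=C[C:2]([CH:4]=[CH2:3])=[CH2:9].FC(F)[CH:7]=[O:1]>>O=C[C:2]1=[CH:4][CH2:3][C@@H:7](C(F)F)[O:1][CH2:9]1`, and the methyl member is `C[C:2]([CH:4]=[CH2:3])=[CH2:9].FC(F)[CH:7]=[O:1]>>C[C:2]1=[CH:4][CH2:3][C@H:7](C(F)F)[O:1][CH2:9]1`. Each diene meets the same partner, `[O:1]=[CH:7]C(F)F`. In both reactions C3-C7 forms and C9-O1 forms, closing a six-membered ring. In each product C4-C2 rises to a double bond, while C3-C4, C2-C9 and C7-O1 each drop to a single bond. C2 gains neither new bond, but it is bonded directly to C9, which gains the bond to O1. C4 stands between C2 and C3.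

So the group sits next to one bond-forming atom. What has to be known? Does a change in that position alter the barrier at all? If it does, does anything at the transition state differ between the members? And where does each reaction end?

A barrier means little until its terms are stated: unless something else is named, barriers are counted from the separated molecules and given in electronic energy, in the gas phase, at ωB97M-V/def2-TZVP//B3LYP-D3(BJ)/def2-SVP. In the calculation, from the methyl member to the formyl member the barrier in electronic energy above the separated molecules at ωB97M-V/def2-TZVP//B3LYP-D3(BJ)/def2-SVP in the gas phase goes down by 4.3 kcal/mol, from 21.3 kcal/mol to 17.0 kcal/mol.

Now the transition states, one at a time. The formyl member's has its reacting atoms in a ring of six atoms and is exo, with the difluoromethyl group as reference. The methyl member's has a ring of six atoms and is exo, with the same reference group.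

Any statement about bonds at these points needs a defined measure: the bond orders are of Wiberg's kind, in the IAO basis, at B3LYP-D3(BJ)/def2-SVP. The changed group stands on C2, and C9 is its neighbour. The bond to ask about is therefore C9-O1, and then C3-C7. Has either bond come a different distance along its change in the two members? Side by side, the two members are about the same in the mean share of their change in bond order that the two forming bonds have made, the share of its change in bond order that C3-C7 has made and the share of its change in bond order that C9-O1 has made, all at the transition state.

How evenly, then, do the two new bonds develop? Here the calculation separates the pair: the synchronicity at the transition state of the methyl member, 0.85, is smaller than that at the transition state of the formyl member, 0.95. And where on the path do these saddle points stand? In the calculation, the transition state is early in both members.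

That leaves the far end of the step. What do the two products show against their starting molecules? The computed energies give this answer: the reaction energy in electronic energy between the separate, relaxed molecules of the two sides at ωB97M-V/def2-TZVP//B3LYP-D3(BJ)/def2-SVP in the gas phase for the formyl member, -37.6 kcal/mol, is lower than that for the methyl member, -34.4 kcal/mol.

One check remains for a sceptic: does the comparison of barriers depend on the method? With the method used for the geometries, the barrier in electronic energy above the separated molecules at B3LYP-D3(BJ)/def2-SVP in the gas phase for the methyl member, 14.2 kcal/mol, is higher than that for the formyl member, 10.4 kcal/mol.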